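`CC(C)[C:5]1=[C:9](Cl)[C:7](=[O:6])[C:3](=[O:4])[O:1]1>>CC(C)[C:5]([C:9](Cl)=[C:7]=[O:6])=[O:1].[C-:3]#[O+:4]`

`CC(C)(C)O[C:5]1=[C:9](Cl)[C:7](=[O:6])[C:3](=[O:4])[O:1]1>>CC(C)(C)O[C:5]([C:9](Cl)=[C:7]=[O:6])=[O:1].[C-:3]#[O+:4]`

The two reactions drawn here belong to one class: read from left to right, each is a loss of carbon monoxide from a furan-2,3-dione to an alpha-oxoketene.

The ring and its labels are the same in the isopropyl member and the tert-butoxy member. Each reactant is a five-membered ring of four carbons and one oxygen. Going round from the ring oxygen O1, C3 carries O4 as a carbonyl, C7 carries O6 as a carbonyl, C9 carries the chlorine, and C5 joins back to O1, with a double bond between C9 and C5. Two bonds break, O1-C3 and C3-C7, and C3 leaves the ring with O4. C9-C5 drops to a single bond, O1-C5 rises to a double bond, C7-C9 rises to a double bond and C3-O4 rises to a triple bond. The one group that differs sits on C5: an isopropyl group, attached through carbon, in the isopropyl member, and a tert-butoxy group, attached through oxygen, in the tert-butoxy member. C5 is in neither breaking bond; it is bonded directly to O1, one end of O1-C3. The products are carbon monoxide and an open chain in which C5 is a carbonyl carbon joined to C9, which holds the chlorine and is the terminal carbon of the ketene C9, C7 and O6. That chain is a ketone at C5 in the isopropyl member and a tert-butyl ester at C5 in the tert-butoxy member.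

At 1.0 kcal/mol or less a gap counts as too close to call; both kinds of energy are computed on one set of geometries, optimised at B3LYP-D3(BJ)/def2-SVP, with the harmonic frequencies from there; either member's barrier starts from the reactant at its lowest located minimum; all barriers here come from one level, B3LYP-D3(BJ)/def2-SVP, in the gas phase; the zero-point-corrected energy is the electronic energy plus the zero-point energy of the harmonic vibrations.

The isopropyl member's barrier stands at 30.7 kcal/mol and the tert-butoxy member's at 21.5 kcal/mol in electronic energy: the tert-butoxy member has the lower barrier, by 9.2 kcal/mol.

In the zero-point-corrected energy one finds a barrier of 27.9 kcal/mol for the isopropyl member and of 19.1 kcal/mol for the tert-butoxy member: the two lie 8.8 kcal/mol apart, and the tert-butoxy member has the lower barrier.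

The change from electronic energy to the zero-point-corrected energy moves the isopropyl member's barrier by -2.8 kcal/mol and the tert-butoxy member's by -2.4 kcal/mol: the gap (the tert-butoxy member's barrier less the isopropyl member's) goes from -9.2 kcal/mol to -8.8 kcal/mol and so moves by 0.4 kcal/mol.

Across 345 counted pairs of 238 reactions in this class, a gap moves by 0.1 kcal/mol in the median where a barrier moves by 2.8 kcal/mol (sizes alone), and by 0.2 kcal/mol or less in eight pairs of ten; among the 196 pairs with a called gap in electronic energy the order is the same in the zero-point-corrected energy for 191, the other way round for none and too close to call for 5; this pair is one of those counted.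

If a further pair of this class is in question, carry the gap over from electronic energy to the zero-point-corrected energy unchanged and allow 0.2 kcal/mol, which covers eight cases of ten; against a gap's 0.1 kcal/mol, a barrier's own median move is 2.8 kcal/mol: twice as much or more; the 0.2 kcal/mol comes from the spread of the gaps' moves and says nothing of the error of the harmonic treatment.

This pair's gap moves by 0.4 kcal/mol, beyond the allowance of 0.2 kcal/mol; the tert-butoxy member has the lower barrier in electronic energy and in the zero-point-corrected energy alike: the order holds.

How often such an estimate holds was counted on some computed cases of the class; for further cases it may hold less often.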